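`COC(=O)[N-:6][N+:1](C)=[CH2:7].c1cncc([C:3]#[CH:5])c1>>COC(=O)[N:6]1[N:1](C)[CH2:7][C:3](c2cccnc2)=[CH:5]1`

`COC(=O)[N-:6][N+:1](C)=[CH2:7].CC(C)[C:3]#[CH:5]>>COC(=O)[N:6]1[N:1](C)[CH2:7][C:3](C(C)C)=[CH:5]1`

Taken from left to right as drawn, each of the two reactions is a 1,3-dipolar cycloaddition of an azomethine imine to an alkyne.

One group separates the two drawings: the substituent on C3, a 3-pyridyl ring in the 3-pyridyl member and an isopropyl group in the isopropyl member. On the left-hand side of each reaction stand two molecules. One is the same azomethine imine in both members: N1 carries a methyl group and a double bond to the methylene carbon C7 and bears the positive charge, and N6, bonded to N1, carries a methoxycarbonyl group and bears the negative charge. The other is a terminal alkyne, with a triple bond between C3 and C5 and a hydrogen on C5. On the right-hand side stands one molecule, a five-membered ring made of N6, N1, C7, C3 and C5, with both formal charges gone. That ring holds two bonds the left-hand side lacks: C7-C3 and N6-C5. C7-N1 drops to a single bond, and C3-C5 is a double bond on the right-hand side in place of the triple bond. The changed group sits directly on C3, an atom whose bonds change, on both sides: at the end of the alkyne on the left, on a ring carbon on the right. Each group is attached through one carbon, the central carbon of the isopropyl group and a ring carbon of the 3-pyridyl group, whose ring nitrogen stands two bonds from that carbon.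

The four reaction energies are computed at B3LYP-D3(BJ)/def2-SVP for the gas phase; which member has the lower, that is the more negative, reaction energy is said only for differences above 1.0 kcal/mol; the same structures, optimised at B3LYP-D3(BJ)/def2-SVP, are used for both kinds of energy, and the harmonic frequencies come from that level; one definition serves both members: right-hand side less left-hand side, taken between the separate, relaxed molecules of the two sides; the conditions behind a free energy are an ideal gas at 1 atm for each molecule, and 298.15 K; both reactions join two molecules into one; the entropy lost with the free motion of two molecules enters only the free energy, with a plus sign.

In electronic energy, -65.8 kcal/mol is computed as the reaction energy of the 3-pyridyl member, -67.9 kcal/mol as that of the isopropyl member; the difference comes to 2.1 kcal/mol, and the lower value belongs to the isopropyl member.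

The reaction energies in free energy are -48.4 kcal/mol (the 3-pyridyl member) and -50.1 kcal/mol (the isopropyl member): a difference of 1.7 kcal/mol, and the isopropyl member lies lower.

Subtracting the 3-pyridyl member's reaction energy from the isopropyl member's gives the energy of a formal exchange: the isopropyl member's reaction forwards, the 3-pyridyl member's backwards.

Between electronic energy and free energy the shifts in reaction energy are +17.4 kcal/mol for the 3-pyridyl member, +17.8 kcal/mol for the isopropyl member; that takes the difference from -2.1 kcal/mol to -1.7 kcal/mol: a change of 0.4 kcal/mol.

For this class the count runs over 263 pairs, which draw on 257 reactions: this change of the kind of energy shifts a reaction energy by 18.0 kcal/mol and the difference within a pair by 0.5 kcal/mol, median sizes; in eight pairs out of ten the difference changes by at most 1.0 kcal/mol; a lower member can be named in electronic energy in 197 pairs: in free energy the same member is lower in 194, the other in none, and the call is too close in 3; the pairs counted for the class include this pair.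

On a further pair from this class, no correction is applied: the difference in electronic energy is taken over in free energy, and eight times out of ten that misses by 1.0 kcal/mol or less; the ranking is kept in 194 of 197 ranked pairs; single reaction energies are shifted at least twice as much, 18.0 kcal/mol against 0.5 kcal/mol in the median; whether the harmonic treatment is right in itself, these counts do not say.

Carried over unchanged, this pair's difference would be off by 0.4 kcal/mol, within the 1.0 kcal/mol allowed; the ranking is the same both times: the isopropyl member lies lower in electronic energy and in free energy.

How often such an estimate holds was counted on some computed cases of the class; for further cases it may hold less often.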